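Which bonds change in the step `O=[S:4]1(=O)[CH2:6][CH:10]=[CH:8][CH:9]=[C:5](c2ccco2)[CH2:2]1>>O=[S:4]=O.c1coc([C:5](/[CH:9]=[CH:8]\[CH:10]=[CH2:6])=[CH2:2])c1`, and how high is its barrier? S4 carries two oxo oxygens and is bonded to two methylene carbons, C6 and C2. The neighbour of C6 is C10, one end of the double bond C10-C8. The neighbour of C2 is C5, one end of the double bond C9-C5, and C5 also bears a furan ring, joined through the carbon next to the furan oxygen. The single bond C8-C9 lies between these two double bonds. Six carbons and one sulfur make up the seven-membered ring. The step drawn here, read from left to right, is a cheletropic loss of sulfur dioxide from a 2,7-dihydrothiepine 1,1-dioxide to a hexa-1,3,5-triene whose middle double bond is cis along the chain. Two bonds break, C6-S4 and C2-S4, and the ring opens. C6-C10 rises to a double bond, C8-C9 rises to a double bond and C5-C2 rises to a double bond. C10-C8 drops to a single bond and C9-C5 drops to a single bond. C6 and C2 are now the two methylene ends of an open chain of six carbons, and S4 bears only its two oxygens, as sulfur dioxide. In this class one molecule passes through the saddle point; its barriers here are measured from the reactant at its lowest located minimum, at B3LYP-D3(BJ)/def2-SVP, on that level's own geometries and harmonic frequencies, the gas ideal at 1 atm, 298.15 K. To reach a free energy of activation the electronic barrier is corrected for zero-point energy, for thermal enthalpy and, through minus the temperature times its change, for entropy. This step has an electronic barrier of 19.6 kcal/mol; in free energy it stands at 16.5 kcal/mol: a correction of -3.1 kcal/mol. By itself the entropy term is -1.1 kcal/mol: on one molecule's way to the saddle point, translation and nearly all rotation stay as they were. Four in five of 109 counted steps of the class show a correction from -4.7 kcal/mol to -3.1 kcal/mol, median -4.0 kcal/mol; this step's correction lies at the upper end of that range. Taking 4.0 kcal/mol off the electronic barrier of each of these steps gave the one in free energy to within 0.9 kcal/mol in at least four cases in five: the margin to keep. Checked on this step itself: 15.6 kcal/mol from the rule, 16.5 kcal/mol from the calculation, a distance of 0.9 kcal/mol, inside the margin. With the geometries unchanged, a better level, ωB97M-V/def2-TZVP, gives this step an electronic barrier of 36.7 kcal/mol.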